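In `[H]/N=[C:1]1/C[CH:7]1/[N:8]=[N:5]/[H]` C1 and C7 are neighbours in a ring of three carbon atoms. C1 carries an imine nitrogen outside that ring, and C7 carries N8, which is doubly bonded to N5; N5 ends in a hydrogen. The partner is `[H][H]`, the atoms Ha and Hb joined to each other.

Which bonds must change to reach `[H]/N=[CH:1]/C/[CH:7]=[N:8]/[NH2:5]`? The product is an open chain. C7-C1 breaks and Hb-Ha breaks. C1-Ha forms and N5-Hb forms. N5-N8 drops to a single bond, and C7-N8 rises to a double bond. The imine on C1 and the methylene group between C1 and C7 are drawn alike on both sides of the arrow.

How are these atoms arranged where the energy peaks? At the saddle point the reacting atoms C1, Ha, Hb, N5, N8 and C7 form a ring of six atoms. The stationary points were optimised at B3LYP-D3(BJ)/def2-SVP in the gas phase, and every other level named below is a single point on those structures.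

How high is the barrier, and what number does each of the other levels attach to it? One convention comes before any energy: what follows is electronic energy at B3LYP-D3(BJ)/def2-SVP in the gas phase wherever nothing else is named, with each barrier counted from the separated molecules.

At the level of the geometries the calculation gives a barrier of 43.7 kcal/mol in electronic energy above the separated molecules at B3LYP-D3(BJ)/def2-SVP in the gas phase.

What do the same structures yield with the dispersion term left off? The answer is a barrier of 47.0 kcal/mol in electronic energy above the separated molecules at B3LYP/def2-SVP//B3LYP-D3(BJ)/def2-SVP in the gas phase.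

Next in the order of names comes a barrier of 55.5 kcal/mol in electronic energy above the separated molecules at M06-2X/def2-TZVP//B3LYP-D3(BJ)/def2-SVP in the gas phase.

The remaining level returns a barrier of 54.6 kcal/mol in electronic energy above the separated molecules at ωB97M-V/def2-TZVP//B3LYP-D3(BJ)/def2-SVP in the gas phase.

What is the distance of each of these from the value at the geometry's own level? Taking the levels in the same order, set against B3LYP-D3(BJ)/def2-SVP, B3LYP/def2-SVP//B3LYP-D3(BJ)/def2-SVP raises the barrier, counted from the separated molecules, by 3.2 kcal/mol, both in electronic energy in the gas phase.

For the following one, set against B3LYP-D3(BJ)/def2-SVP, M06-2X/def2-TZVP//B3LYP-D3(BJ)/def2-SVP raises the barrier, counted from the separated molecules, by 11.7 kcal/mol, both in electronic energy in the gas phase.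

And for the remaining one, set against B3LYP-D3(BJ)/def2-SVP, ωB97M-V/def2-TZVP//B3LYP-D3(BJ)/def2-SVP raises the barrier, counted from the separated molecules, by 10.8 kcal/mol, both in electronic energy in the gas phase.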